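`CC(C)(C)[N+:7](=[CH2:1])[O-:9].O=C[CH:3]=[CH2:8]>>CC(C)(C)[N:7]1[CH2:1][CH2:8][C@@H:3](C=O)[O:9]1`

`c1ccc([N+:7](=[CH2:1])[O-:9])cc1.O=C[CH:3]=[CH2:8]>>O=C[C@@H:3]1[O:9][N:7](c2ccccc2)[CH2:1][CH2:8]1`

The pair shown is made of two reactions of a single class: each time, from left to right as drawn, a 1,3-dipolar cycloaddition of a nitrone to an alkene.

The single change between the two structures is the group on N7: a tert-butyl group in the tert-butyl member, a phenyl group in the phenyl member. The left-hand side of each reaction holds two separate molecules. One is the nitrone, in which N7 carries a formal positive charge and is doubly bonded to the methylene carbon C1 and singly bonded to O9, the atom with the formal negative charge. The other is an alkene whose terminal methylene carbon C8 is doubly bonded to C3, and C3 bears a formyl group. The right-hand side of each reaction is one neutral molecule with a ring of five atoms, running N7, C1, C8, C3, O9, with the formyl group on C3. It has two bonds that the left-hand side lacks: C1-C8 forms, and O9-C3 forms. The formal charges are gone, C1-N7 drops to a single bond, and C8-C3 drops to a single bond. The changed group sits directly on an atom whose bonds change, on both sides: on the left on N7 of the nitrone, on the right on N7 of the ring, where N7 is bonded to C1 and O9.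

In the solvent model no structure is relaxed again: reactants and products stand as optimised in the gas phase; a difference of 1.0 kcal/mol or less is too close to call; above that, the lower reaction energy is the more negative or less positive one; one definition serves both members: right-hand side less left-hand side, taken between the separate, relaxed molecules of the two sides; what is compared throughout is the electronic reaction energy at B3LYP-D3(BJ)/def2-SVP.

In the gas phase, -29.3 kcal/mol is computed as the reaction energy of the tert-butyl member, -34.4 kcal/mol as that of the phenyl member: the phenyl member is lower in reaction energy by 5.1 kcal/mol.

Taken in a conductor-like polarizable continuum model of acetonitrile, the reaction energy is -24.2 kcal/mol in the tert-butyl member's case and -30.0 kcal/mol in the phenyl member's; the two differ by 5.8 kcal/mol, with the phenyl member the lower.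

The difference, the phenyl member's reaction energy less the tert-butyl member's, is what a formal exchange would cost or give: the phenyl member's reaction forwards together with the tert-butyl member's backwards.

From the gas phase to the conductor-like model of acetonitrile, +5.1 kcal/mol is the shift of the tert-butyl member's reaction energy and +4.4 kcal/mol that of the phenyl member's: the difference goes from -5.1 kcal/mol to -5.8 kcal/mol, a change of 0.7 kcal/mol.

Within the class (542 counted pairs from 654 reactions), signs aside, the median is 4.0 kcal/mol for a reaction energy's shift and 0.7 kcal/mol for a difference's change, and 1.4 kcal/mol bounds the change in eight pairs out of ten; a lower member can be named in the gas phase in 389 pairs: in the conductor-like model of acetonitrile the same member is lower in 333, the other in none, and the call is too close in 56; this pair is one of the pairs counted for the class.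

If a further pair from the class is to be judged, no correction is applied: the difference in the gas phase is taken over in the conductor-like model of acetonitrile, and eight times out of ten that misses by 1.4 kcal/mol or less; in 333 of the 389 ranked pairs the lower member stays the same; a difference changes by 0.7 kcal/mol in the median, a reaction energy on its own shifts by 4.0 kcal/mol: at least twice as much; the 1.4 kcal/mol reflects how the differences scatter, not how accurate the continuum model is.

This pair: a change of 0.7 kcal/mol in the difference, within the 1.4 kcal/mol that covers eight pairs in ten; the phenyl member stays the lower member, in the gas phase and in the conductor-like model of acetonitrile.

How often such an estimate holds was counted on some computed cases of the class; for further cases it may hold less often.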